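Which groups sit on the reacting atoms? Read the drawing and trust nothing else: `C[CH2:3][OH:1].CC(C)/[CH:7]=[N:2]/C>>C[CH:3]=[O:1].CC(C)[CH2:7][NH:2]C`. C3 bears a methyl group, O1 and H3, and O1 bears H1. C7 bears an isopropyl group and is double-bonded to N2, and N2 bears a methyl group. The step drawn here, read from left to right, is an uncatalysed transfer of two hydrogens from an alcohol to an imine.

Which bonds must change? H3-C7 and H1-N2 form, while H3-C3 and O1-H1 break. C3-O1 rises to a double bond, and C7-N2 drops to a single bond.

What should a forecaster make of that from the structures alone? The forecaster judged that none of these groups would be a strong activating group. It reasoned that the barrier would be governed by the intrinsic cost of moving a hydride between two carbons. It expected both transfers to pass through a single transition state and the path to run in one stage. The forecaster assumed that O1-H1 and H1-N2 would change together, since it could find no reason for one to run ahead of the other. The forecaster judged the overall reaction to be close to thermoneutral, so the transition state should be central.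

Now put each of these to the calculation. In what follows, the level is B3LYP-D3(BJ)/def2-SVP in the gas phase, the energies are given in electronic energy and a barrier is counted from the complex of the two partners, unless something else is named. By bond order is meant the Wiberg bond order in the IAO basis.

Where does the transition state lie? 45% of the stretch of the path in which the bonds change lies before the transition state.

And what do H3-C7, H1-N2, H3-C3 and O1-H1 look like at that spot? 45% of the way along the stretch of the path in which the bonds change, the electronic energy at B3LYP-D3(BJ)/def2-SVP in the gas phase lies 31.8 kcal/mol above the complex of the two partners; H3-C7 measures 1.53 Å (bond order 0.33), H1-N2 measures 1.14 Å (0.60), H3-C3 measures 1.27 Å (0.59), O1-H1 measures 1.37 Å (0.29).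

How high is that climb, really? The climb comes out as a barrier of 37.2 kcal/mol in electronic energy above the complex of the two partners at ωB97M-V/def2-TZVP//B3LYP-D3(BJ)/def2-SVP in the gas phase. Beside it stands a barrier of 31.8 kcal/mol in electronic energy above the complex of the two partners at B3LYP-D3(BJ)/def2-SVP in the gas phase. The blind forecast of 39.0 kcal/mol for the barrier in electronic energy above the complex of the two partners at B3LYP-D3(BJ)/def2-SVP in the gas phase turned out 7.2 kcal/mol too high.

Next, the place of this saddle point on the way. The blind forecast that the transition state would be central holds: early or late is judged here by the bond orders: on average the four forming and breaking bonds have come 50% of their way at the transition state (early under 40%, late over 60%), which makes it central; the place on the way, in per cent of the stretch, is a second measure.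

How far has H3-C3 come beside H3-C7? At the transition state, H3-C3 and H3-C7 are about equally far along.

And the pair that carries H1, O1-H1 beside H1-N2? At the transition state, O1-H1 and H1-N2 are about equally far along. The blind forecast that the two bonds would change together along the path is left without a verdict here.

What of the path as a whole? The forecast that the path would run in one stage holds: the path runs in one stage.

Further on, what remains of H3-C3 and O1-H1? 75% of the way along the stretch of the path in which the bonds change, the electronic energy at B3LYP-D3(BJ)/def2-SVP in the gas phase lies 16.5 kcal/mol above the complex of the two partners; H3-C7 measures 1.15 Å (bond order 0.80), H1-N2 measures 1.02 Å (0.81), H3-C3 measures 1.72 Å (0.12), O1-H1 measures 1.64 Å (0.09).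

Finished there? At 75% of that stretch the path is not yet at its end: the energy there lies 15.4 kcal/mol above the minimum at the product end of the path. The calculation gives a 1.1 kcal/mol reaction energy in electronic energy between the minima at the two ends of the path at B3LYP-D3(BJ)/def2-SVP in the gas phase.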